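Look first at what sits on the reacting atoms. In the furan `CC[c:9]1[cH:3][cH:1][cH:7]o1` the ring carbon C9 carries the ethyl group, while C7, on the other side of the ring oxygen, carries only a hydrogen. In the alkene partner `[CH2:8]=[C:6](F)C=O` the carbon C6 bears both the fluorine and the aldehyde group, and C8 is a plain methylene end. Which bonds must change? C9-C8 forms and C7-C6 forms, so a new six-membered ring closes, bridged by the furan oxygen. C3-C1 rises to a double bond, and C8-C6 drops to a single bond. The whole step is `CC[c:9]1o[cH:7][cH:1][cH:3]1.O=C[C:6](F)=[CH2:8]>>CC[C@:9]12O[C@H:7]([CH:1]=[CH:3]1)[C@@:6](F)(C=O)[CH2:8]2`, and the transition state has the exo shape with the s-cis aldehyde.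

How high would you put the climb from the drawings alone? The forecaster reasoned that the furan is a reluctant diene, giving up its ring stabilisation on the way. The forecaster thought that joining C7 to the substituted C6 would be the less favourable pairing. It reasoned that the s-cis form should add some cost. Against this, the fluorine was expected to make the alkene reactive. The forecaster concluded that the reaction should release some energy, and that leaving out thermal corrections would flatter the adduct.

Now you need a convention: the level is ωB97M-V/def2-TZVP//B3LYP-D3(BJ)/def2-SVP in the gas phase and the energies are given in electronic energy, unless something else is named; a barrier is counted from the separated molecules. For this saddle point the calculation finds a barrier in electronic energy above the separated molecules at ωB97M-V/def2-TZVP//B3LYP-D3(BJ)/def2-SVP in the gas phase that comes to 17.7 kcal/mol. On the height, the blind forecast of 21.0 kcal/mol for the barrier in electronic energy above the separated molecules at ωB97M-V/def2-TZVP//B3LYP-D3(BJ)/def2-SVP in the gas phase came out 3.3 kcal/mol too high. Across the whole step you get a -14.8 kcal/mol reaction energy in electronic energy between the separate, relaxed molecules of the two sides at ωB97M-V/def2-TZVP//B3LYP-D3(BJ)/def2-SVP in the gas phase. The blind forecast of -14.0 kcal/mol for the reaction energy in electronic energy between the separate, relaxed molecules of the two sides at ωB97M-V/def2-TZVP//B3LYP-D3(BJ)/def2-SVP in the gas phase came out 0.8 kcal/mol too high, which counts as a hit.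

Is that the only barrier you can quote? Walk through the kinds of energy. To begin, going from electronic energy to electronic energy with zero-point energy at B3LYP-D3(BJ)/def2-SVP in the gas phase raises the barrier, counted from the separated molecules, by 1.3 kcal/mol. Next, going from electronic energy to enthalpy at B3LYP-D3(BJ)/def2-SVP in the gas phase moves the barrier, counted from the separated molecules, by 0.6 kcal/mol, which counts as about the same. Then comes the free energy: going from electronic energy to free energy (harmonic, 1 atm) at B3LYP-D3(BJ)/def2-SVP in the gas phase raises the barrier, counted from the separated molecules, by 14.8 kcal/mol. That leaves a barrier in free energy (harmonic, 1 atm) above the separated molecules at ωB97M-V/def2-TZVP//B3LYP-D3(BJ)/def2-SVP in the gas phase that comes to 32.6 kcal/mol. Changing the standard state, you have a barrier in free energy (harmonic, 1 M) above the separated molecules at ωB97M-V/def2-TZVP//B3LYP-D3(BJ)/def2-SVP in the gas phase that comes to 30.7 kcal/mol.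

What is the treatment of low modes after Grimme? Each vibration's entropy is placed between that of a harmonic oscillator and that of a free rotor, closer to the rotor the softer the vibration, while zero-point energy and enthalpy stay harmonic. With it the same saddle point has a barrier in free energy (low modes after Grimme, 1 atm) above the separated molecules at ωB97M-V/def2-TZVP//B3LYP-D3(BJ)/def2-SVP in the gas phase that comes to 32.8 kcal/mol.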